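`O=[C:2]1[CH:5]=[C:1](C2OCCO2)[C@H:8]1Cl`

The question is how far along its path the saddle point of this step lies, and how that place compares with the steps of its class. Chlorine sits on C8 and a dioxolane ring on C1 in the reaction as drawn, `O=[C:2]1[CH:5]=[C:1](C2OCCO2)[C@H:8]1Cl>>O=[C:2]=[CH:5]/[C:1](C1OCCO1)=[CH:8]/Cl`. The dioxolane ring is joined to C1 through its carbon between the two ring oxygens, and that carbon also bears a hydrogen. C5 bears one hydrogen, and C2 bears the carbonyl oxygen. C8 bears one hydrogen beside the chlorine and is a stereocentre in the reactant. The reactant is a four-membered ring made of C2, C5, C1 and C8, with a ketone at C2 and a double bond between C5 and C1. Going round the ring, C8 stands between C1 and C2, which places the chlorine next to the carbonyl carbon and next to the carbon with the dioxolane ring. The step drawn here, read from left to right, is an electrocyclic ring opening of a cyclobutenone to a vinylketene. One bond breaks in this step: C2-C8, the ring bond between the carbonyl carbon and the carbon with the chlorine. No bond forms between atoms that were apart in the reactant. The other three bonds of the ring stay in place, and each changes its order. C2-C5 rises to a double bond, which gives the ketene unit: C2 now has double bonds to its oxygen and to C5. C1-C8 rises to a double bond, which puts the chlorine on one end of an alkene unit and the dioxolane ring on the other. C5-C1 drops to a single bond, and it becomes the link between the ketene unit and that alkene unit. The four carbons then form an open chain in the order C2, C5, C1, C8, with oxygen at one end and chlorine at the other. In the product, C1 still bears the dioxolane ring and C8 still bears the chlorine and one hydrogen, and neither group moves between atoms. C8 is one end of a double bond in the product. The dioxolane ring itself stays unchanged: none of its bonds stands among those that change. How far a bond has come means the share that it has made of its change in Wiberg bond order between the path's two ends; energies are electronic, at B3LYP-D3(BJ)/def2-SVP, in the gas phase, counted from the minimum at the reactant end of the path. The barrier comes to 22.4 kcal/mol, the reaction energy to -3.7 kcal/mol. The saddle point has C2-C8 at 2.09 Å (bond order 0.42). At the saddle point the breaking bond has come 56% of its way; its class, 632 steps computed alike, has a median of 59%, with eight of ten from 56% to 63%: this step lies at the lower edge of that span, within a point of its end. These steps split at their median reaction energy, -1.5 kcal/mol: the half with the lower reaction energies has its saddle points at a median of 58%, the other half at 60%: in this class the bonds have come less far at the saddle points of the steps with the lower reaction energies; this step is of the half with the lower reaction energies. Three classes, computed alike and ordered by their median reaction energies, each with that median and, behind it, the median of how far the bonds have come at its saddle points: 205 steps of the kind a 1,3-dipolar cycloaddition of a nitrile sulfide to an alkyne: -75.4 kcal/mol, 18%; 43 steps of the kind a 4 pi electrocyclic ring closure of a pentadienyl cation: -19.5 kcal/mol, 29%; this step's own class, 632 steps: -1.5 kcal/mol, 59%. A next step of this step's class has 4 points to allow for around the class's median: eight of ten or more of its steps keep within that; less far the lower that next step's reaction energy.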